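Bonds to keep straight in this step, `CC[C:2](CC)([CH2:8]C)[S@@:1](C)=[O:3]>>CC[C:2](CC)=[CH:8]C.C[S:1][OH:3]`: H8-O3 forms, H8-C8 breaks, C2-S1 breaks. C8-C2 rises to a double bond, and S1-O3 drops to a single bond. Reading the left side: C2 is a carbon with four substituents, three ethyl groups and S1. S1 carries a methyl group and O3. C8 is the methylene carbon of one of those ethyl groups, and H8 is one of its hydrogens. On the right stand the alkene `C[CH:8]=[C:2](CC)CC` and the small molecule `C[S:1][OH:3]`, where S1 keeps its methyl group and O3 now holds the former H8. So H8 passes from C8 to O3, and S1 parts from C2. The step drawn here, read from left to right, is a sulfoxide syn elimination.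

The saddle point and the minima on both sides were optimised at B3LYP-D3(BJ)/def2-SVP in gas phase, and each of the other levels here is a single point on those geometries. Open points for my later self: how high is the barrier at each level? How far apart do the numbers lie? What does the reaction energy come to at each level?

Convention first: here the level is B3LYP-D3(BJ)/def2-SVP in the gas phase, energies are told in electronic energy and a barrier is measured from the reactant at its lowest located minimum, save where something else is named. The geometry's own level has a 20.8 kcal/mol barrier at B3LYP-D3(BJ)/def2-SVP in the gas phase, in electronic energy, above the reactant at its lowest located minimum. The first single point changes the basis set alone and brings a 25.9 kcal/mol barrier at B3LYP-D3(BJ)/def2-TZVP//B3LYP-D3(BJ)/def2-SVP in the gas phase, in electronic energy, above the reactant at its lowest located minimum. The next one, a different functional on a different basis set, gives a 27.8 kcal/mol barrier at M06-2X/6-311+G(d,p)//B3LYP-D3(BJ)/def2-SVP in the gas phase, in electronic energy, above the reactant at its lowest located minimum. A third functional, on the basis set of the first single point, gives a 32.5 kcal/mol barrier at ωB97M-V/def2-TZVP//B3LYP-D3(BJ)/def2-SVP in the gas phase, in electronic energy, above the reactant at its lowest located minimum.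

Now the reaction energies, in the same order of levels. The geometry's own level has a 10.1 kcal/mol reaction energy at B3LYP-D3(BJ)/def2-SVP in the gas phase, in electronic energy, between the separate, relaxed molecules of the two sides. The change of basis set brings a 13.4 kcal/mol reaction energy at B3LYP-D3(BJ)/def2-TZVP//B3LYP-D3(BJ)/def2-SVP in the gas phase, in electronic energy, between the separate, relaxed molecules of the two sides. The second functional gives an 8.1 kcal/mol reaction energy at M06-2X/6-311+G(d,p)//B3LYP-D3(BJ)/def2-SVP in the gas phase, in electronic energy, between the separate, relaxed molecules of the two sides. The third gives a 15.1 kcal/mol reaction energy at ωB97M-V/def2-TZVP//B3LYP-D3(BJ)/def2-SVP in the gas phase, in electronic energy, between the separate, relaxed molecules of the two sides.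

Last, the shifts against the geometry's own level, one at a time, in that same order. In electronic energy in the gas phase, the change from B3LYP-D3(BJ)/def2-SVP to B3LYP-D3(BJ)/def2-TZVP//B3LYP-D3(BJ)/def2-SVP raises the barrier, counted from the reactant at its lowest located minimum, by 5.1 kcal/mol. Next, in electronic energy in the gas phase, the change from B3LYP-D3(BJ)/def2-SVP to M06-2X/6-311+G(d,p)//B3LYP-D3(BJ)/def2-SVP raises the barrier, counted from the reactant at its lowest located minimum, by 7.0 kcal/mol. Finally, in electronic energy in the gas phase, the change from B3LYP-D3(BJ)/def2-SVP to ωB97M-V/def2-TZVP//B3LYP-D3(BJ)/def2-SVP raises the barrier, counted from the reactant at its lowest located minimum, by 11.7 kcal/mol.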